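At the reactant end of the path, before any bond has started to change, there is one neutral molecule. The step as drawn is `C[n:6]1[n:1][n:9][c:5](-c2ccc(-c3ccoc3)cc2)[n:8]1>>C[N-:6][N+:8]#[C:5]c1ccc(-c2ccoc2)cc1.[N:1]#[N:9]`. The step drawn here, read from left to right, is a loss of dinitrogen from a 2,5-disubstituted tetrazole to a nitrile imine.

The reactant, `C[n:6]1[n:1][n:9][c:5](-c2ccc(-c3ccoc3)cc2)[n:8]1`, is built around a ring of five atoms: going round, N6, N1, N9, C5 and N8, with N8 closing back onto N6. Four of these ring atoms are nitrogen, and C5 is the one carbon. Two groups sit on this ring. A methyl group is attached to N6. C5 carries a benzene ring, and that benzene ring bears, in the para position, a furan ring, joined through a furan carbon that has no bond to the furan oxygen. N1, N9 and N8 carry no group.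

Two bonds break in this step, C5-N9 and N6-N1. Read round the ring, they cut it into two pieces: the pair N1 and N9 on one side, and the chain C5, N8, N6 on the other. The pair N1 and N9 leaves as dinitrogen, `N#N`, drawn with a triple bond between its two atoms. The chain remains as `C[N-:6][N+:8]#[C:5]c1ccc(-c2ccoc2)cc1`, in which C5-N8 is drawn as a triple bond, N8 carries a formal positive charge and N6 a formal negative charge. These two formal charges cancel, and the product stays neutral overall.

No bond forms between atoms that are unbonded in the reactant. Counting neighbours gives the same account from another side. C5 goes from three neighbours to two, and so does N6. N1 and N9 each go from two neighbours to one. N8 is the one ring atom that keeps both of its neighbours. The methyl group stays on N6 and the aryl group stays on C5, and the benzene and furan rings are drawn alike on both sides of the arrow.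

The drawn ends fix which bonds change; they leave open how far those changes have gone at the saddle point.

A bond's progress is the share made of its change in Wiberg bond order from end to end of the path; the energies, electronic, in the gas phase, at B3LYP-D3(BJ)/def2-SVP, count from the minimum at the reactant end of the path. The step has a barrier of 43.9 kcal/mol and a reaction energy of +25.2 kcal/mol. The saddle point has C5-N9 at 1.83 Å (bond order 0.50) and N6-N1 at 2.15 Å (bond order 0.34). At the saddle point the two breaking bonds have come 69% of their way on the mean; its class, 215 steps computed alike, has a median of 68%, with eight of ten from 67% to 70%: this step lies at the upper edge of that span, within a point of its end. Of these steps the half with a reaction energy of +18.9 kcal/mol or under has its saddle points at a median of 68%, the other half at 68%: within a point of each other: in this class the two halves do not part; this step is of the more uphill half. Beside two other classes computed alike, from the most downhill on, each with its median reaction energy and the median of how far the bonds have come at its saddle points: 74 steps of the kind a 1,2-shift of hydrogen in a singlet carbene: -53.6 kcal/mol, 48%; 195 steps of the kind a rearrangement of an isocyanide to a nitrile: -19.3 kcal/mol, 61%; this step's own class, 215 steps: +18.9 kcal/mol, 68%. Eight of ten or more of the steps of this step's class keep within 2 points of its median; allow for as much on a next step of the class.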